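Notes on this one, starting with the groups as drawn: `C[C:2](=[CH2:3])[C:8](=[OH+])/[CH:5]=[CH:4]/C(F)(F)F>>C[C+:2]1[CH2:3][C@@H:4](C(F)(F)F)[CH:5]=[C:8]1O`. As drawn, from left to right, this step is a Nazarov cyclisation. C8 sits at the middle of the reactant: it carries an oxygen with a hydrogen on it, that oxygen holds the formal positive charge, and two carbon arms leave from C8. One arm is C2, which bears a methyl group and is double-bonded to C3, a methylene end. The other arm is C5, which bears one hydrogen and is double-bonded to C4. C4 bears one hydrogen and the trifluoromethyl group, and the C5-C4 double bond is drawn trans. Counted along the chain, the atoms run C3, C2, C8, C5, C4: five carbons in a row with the oxygen on the middle one. So the two ends of the chain are C3, with its two hydrogens, and C4, with its trifluoromethyl group.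

Now the bonds. C3-C4 forms, a new carbon-carbon bond between those two ends. C3-C2 drops to a single bond. C5-C4 drops to a single bond as well. C8-C5 rises to a double bond, and the bond from C8 to the oxygen drops to a single bond. The product holds a new five-membered carbocycle made of C2, C3, C4, C5 and C8. The formal positive charge now stands on C2, the carbon with the methyl group, and the oxygen on C8 is a neutral hydroxyl group. C4 is now a stereocentre, drawn with one definite configuration, and it keeps its trifluoromethyl group.

Counted from the reactant at its lowest located minimum: electronic energies, gas phase, geometries from B3LYP-D3(BJ)/def2-SVP throughout. From M06-2X/def2-TZVP to ωB97M-V/def2-TZVP this step's barrier goes from 18.0 kcal/mol to 17.2 kcal/mol: by -0.8 kcal/mol. Over 130 steps of the class, computed alike, that change has a median of -0.7 kcal/mol; its middle eight tenths run from -1.4 kcal/mol to -0.2 kcal/mol: this step lies inside that span. In eight of ten or more of these steps the class's median, added to the barrier at M06-2X/def2-TZVP, gave the barrier at ωB97M-V/def2-TZVP to within 0.7 kcal/mol: on a next step of the class computed alike allow for that much. For this step the sum is 17.3 kcal/mol and the barrier at ωB97M-V/def2-TZVP 17.2 kcal/mol: 0.1 kcal/mol apart, within the allowance; without the median added the miss is 0.8 kcal/mol; this step is one of the 130 steps counted.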